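Bonds to track, reading the step as drawn, `O=[S:4]1(=O)[CH2:8][C:7](c2cccc(Cl)c2)=[C:5](C(F)(F)F)[CH2:9]1>>O=[S:4]=O.FC(F)(F)[C:5]([C:7](c1cccc(Cl)c1)=[CH2:8])=[CH2:9]`: C8-S4 and C9-S4 break. No pair of atoms that starts unbonded ends up bonded. C8-C7 rises to a double bond, C5-C9 rises to a double bond, and C7-C5 drops to a single bond.

The reactant is a five-membered ring of one sulfur and four carbons. S4 carries two oxygens and is bonded to the two methylene carbons, C8 and C9. C7 bears the chlorophenyl group and C5 the trifluoromethyl group. The sulfur leaves with both its oxygens, and the four carbons remain as an open chain running C8, C7, C5, C9. The step drawn here, read from left to right, is a cheletropic loss of sulfur dioxide from a 3-sulfolene to a diene.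

Questions for these notes: how high is the saddle point of this step above the reactant, and how far does that number differ from one level to another? And where do the products lie at each level? The saddle point and the minima on both sides were optimised at B3LYP-D3(BJ)/def2-SVP in the gas phase. Every other level here is a single point on those structures.

For these notes, energies are given in electronic energy at B3LYP-D3(BJ)/def2-SVP in the gas phase, unless something else is named, and a barrier is counted from the reactant at its lowest located minimum. On the structures' own level, the calculation finds a barrier of 20.0 kcal/mol in electronic energy above the reactant at its lowest located minimum at B3LYP-D3(BJ)/def2-SVP in the gas phase. The next level differs by the dispersion term alone. Its single point gives a barrier of 20.9 kcal/mol in electronic energy above the reactant at its lowest located minimum at B3LYP/def2-SVP//B3LYP-D3(BJ)/def2-SVP in the gas phase. The one after that keeps the dispersion term and swaps the basis set. That single point comes out with a barrier of 23.4 kcal/mol in electronic energy above the reactant at its lowest located minimum at B3LYP-D3(BJ)/6-31G(d)//B3LYP-D3(BJ)/def2-SVP in the gas phase. Then come two levels with another functional and another basis set each. The first of them yields a barrier of 33.8 kcal/mol in electronic energy above the reactant at its lowest located minimum at PBE0-D3(BJ)/def2-TZVP//B3LYP-D3(BJ)/def2-SVP in the gas phase. The second yields a barrier of 30.2 kcal/mol in electronic energy above the reactant at its lowest located minimum at ωB97X-D/6-311+G(d,p)//B3LYP-D3(BJ)/def2-SVP in the gas phase.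

Now the other end of the path, in the same order of levels. The structures' own level gives a reaction energy of 7.7 kcal/mol in electronic energy between the separate, relaxed molecules of the two sides at B3LYP-D3(BJ)/def2-SVP in the gas phase. The level that differs by the dispersion term has a reaction energy of 1.0 kcal/mol in electronic energy between the separate, relaxed molecules of the two sides at B3LYP/def2-SVP//B3LYP-D3(BJ)/def2-SVP in the gas phase. The swapped basis set has a reaction energy of 11.4 kcal/mol in electronic energy between the separate, relaxed molecules of the two sides at B3LYP-D3(BJ)/6-31G(d)//B3LYP-D3(BJ)/def2-SVP in the gas phase. The first of the remaining two levels gives a reaction energy of 24.6 kcal/mol in electronic energy between the separate, relaxed molecules of the two sides at PBE0-D3(BJ)/def2-TZVP//B3LYP-D3(BJ)/def2-SVP in the gas phase. The second gives a reaction energy of 11.4 kcal/mol in electronic energy between the separate, relaxed molecules of the two sides at ωB97X-D/6-311+G(d,p)//B3LYP-D3(BJ)/def2-SVP in the gas phase.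

Last come the shifts of the barrier, each taken against the level of the optimisation, with the dispersion term as a case of its own. At B3LYP-D3(BJ)/def2-SVP, in electronic energy, the D3(BJ) dispersion term moves the barrier, counted from the reactant at its lowest located minimum, by 0.8 kcal/mol, which counts as about the same. For the swapped basis set, in electronic energy in the gas phase, the change from B3LYP-D3(BJ)/def2-SVP to B3LYP-D3(BJ)/6-31G(d)//B3LYP-D3(BJ)/def2-SVP raises the barrier, counted from the reactant at its lowest located minimum, by 3.3 kcal/mol. For the first of the remaining two levels, in electronic energy in the gas phase, the change from B3LYP-D3(BJ)/def2-SVP to PBE0-D3(BJ)/def2-TZVP//B3LYP-D3(BJ)/def2-SVP raises the barrier, counted from the reactant at its lowest located minimum, by 13.7 kcal/mol. For the second, in electronic energy in the gas phase, the change from B3LYP-D3(BJ)/def2-SVP to ωB97X-D/6-311+G(d,p)//B3LYP-D3(BJ)/def2-SVP raises the barrier, counted from the reactant at its lowest located minimum, by 10.2 kcal/mol.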